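`CO[C:4](=[CH2:9])[O:1][CH2:6]/[CH:2]=[CH:5]/NC(C)=O>>CO[C:4]([CH2:9][C@H:5](NC(C)=O)[CH:2]=[CH2:6])=[O:1]`

`CO[C:4](=[CH2:9])[O:1][CH2:6]/[CH:2]=[CH:5]/C1OCCO1>>CO[C:4]([CH2:9][C@@H:5](C1OCCO1)[CH:2]=[CH2:6])=[O:1]`

The two reactions shown share their class: either one, taken from left to right as drawn, is a Claisen-type [3,3]-sigmatropic rearrangement of an allyl vinyl or allyl aryl ether, sulfide or amine.

Both members have the same labelled chain on the left-hand side. The methylene end C9 is double-bonded to C4, C4 carries a methoxy group and is joined through O1 to the methylene carbon C6, and C6 is joined to C2, which is double-bonded to C5. The left-hand side of each reaction is this one open-chain ether; the right-hand side is one methyl ester with a terminal alkene. On that side, C4 is the carbonyl carbon of the ester, C9 is a methylene link between C4 and C5, and C5 bears the vinyl group made of C2 and C6. In both reactions the C9-C5 bond forms and the O1-C6 bond breaks. C4-O1 rises to a double bond, C9-C4 drops to a single bond, C6-C2 rises to a double bond and C2-C5 drops to a single bond. The one group changed is the substituent on C5. In the acetamido member it is the acetamido group, bonded through its nitrogen; in the 1,3-dioxolan-2-yl member it is the five-membered 1,3-dioxolan-2-yl ring, bonded through the carbon between its two oxygens. On both sides this group stands directly on C5, an atom whose bonds change.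

The four numbers rest on the structures optimised at B3LYP-D3(BJ)/def2-SVP, on which the harmonic frequencies are computed at the same level; the four reaction energies are computed at B3LYP-D3(BJ)/def2-SVP for the gas phase; a difference of 1.0 kcal/mol or less is too close to call; above that, the lower reaction energy is the more negative or less positive one; both reaction energies are defined alike: the difference between the reactant and the product, each at its lowest located minimum, with the left-hand side subtracted; in the zero-point-corrected energy each molecule's electronic energy is raised by the zero-point energy of its harmonic vibrations.

In electronic energy the reaction energy of the acetamido member is -32.1 kcal/mol and that of the 1,3-dioxolan-2-yl member -38.0 kcal/mol: the 1,3-dioxolan-2-yl member is lower in reaction energy by 5.9 kcal/mol.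

In the zero-point-corrected energy, -31.6 kcal/mol is computed as the reaction energy of the acetamido member, -37.3 kcal/mol as that of the 1,3-dioxolan-2-yl member: the 1,3-dioxolan-2-yl member is lower in reaction energy by 5.7 kcal/mol.

Run the 1,3-dioxolan-2-yl member's reaction forwards and the acetamido member's backwards, on paper: the energy of that exchange is the 1,3-dioxolan-2-yl member's reaction energy less the acetamido member's.

From electronic energy to the zero-point-corrected energy, +0.5 kcal/mol is the shift of the acetamido member's reaction energy and +0.7 kcal/mol that of the 1,3-dioxolan-2-yl member's; the difference was -5.9 kcal/mol and becomes -5.7 kcal/mol: a change of 0.2 kcal/mol.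

In this class, where 1,477 pairs of 1,515 reactions are counted, the median shift of a reaction energy is 0.4 kcal/mol in size, the median change of a difference 0.2 kcal/mol; eight in ten differences change by 0.4 kcal/mol or less; for the 1,083 pairs that can be ranked in electronic energy, the ranking in the zero-point-corrected energy is the same in 1,047, reversed in none and too close to call in 36; that count includes this pair.

In the case of one more pair from this class, the difference in electronic energy is kept as the estimate in the zero-point-corrected energy, with 0.4 kcal/mol either way covering eight cases out of ten; the lower member stays the lower in 1,047 of 1,083 pairs that can be ranked; for a single reaction energy the median shift is 0.4 kcal/mol, two times the difference's 0.2 kcal/mol or more; the counts compare one setting with the other and give no verdict on the harmonic treatment.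

In this pair the difference changes by 0.2 kcal/mol, within the rule's 0.4 kcal/mol; the ranking is the same both times: the 1,3-dioxolan-2-yl member lies lower in electronic energy and in the zero-point-corrected energy.

How often such an estimate holds was counted on some computed cases of the class; for further cases it may hold less often.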